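`C/[N+:7]([CH2-:3])=[CH:6]\[C:4](C)=O.Br[C:2]#[CH:1]>>C[N:7]1[CH2:3][CH:1]=[C:2](Br)[C@@H:6]1[C:4](C)=O`

`C/[N+:7]([CH2-:3])=[CH:6]\c1ccc(F)cc1.Br[C:2]#[CH:1]>>C[N:7]1[CH2:3][CH:1]=[C:2](Br)[C@H:6]1c1ccc(F)cc1`

One class holds both reactions shown: taken from left to right as drawn, either one is a 1,3-dipolar cycloaddition of an azomethine ylide to an alkyne.

The alkyne is common to both reactions: on the left-hand side it carries bromine on C2 and hydrogen on C1. Beside it stands an azomethine ylide with a methyl group on N7, a formal positive charge on N7 and a formal negative charge on the methylene end C3. In the acetyl member and in the 4-fluorophenyl member alike, the right-hand side is one molecule with a five-membered ring of N7, C3, C1, C2 and C6. That molecule has two bonds that the left-hand side lacks, C6-C2 and C3-C1, and no link between two atoms is gone. The left-hand side draws C2-C1 as a triple bond and C6-N7 as a double bond; the right-hand side draws C2-C1 as a double bond and C6-N7 as a single bond, and it carries no formal charges. One group is changed, the group on C6. In the acetyl member it is an acetyl group, joined to C6 through its carbonyl carbon C4; in the 4-fluorophenyl member it is a benzene ring joined to C6 through a ring carbon, with fluorine on the ring carbon opposite. On both sides of each reaction the group stands directly on C6, an atom whose bonds change, and on the right-hand side C6 lies between N7 and C2.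

Only the medium changes; the reaction energies stay electronic and at B3LYP-D3(BJ)/def2-SVP; two reaction energies within 1.0 kcal/mol of each other are too close to call; otherwise the more negative one is named as the lower; both reaction energies are defined alike: the difference between the separate, relaxed molecules of the two sides, with the left-hand side subtracted; in the solvent model no structure is relaxed again: reactants and products stand as optimised in the gas phase. In the gas phase the reaction energy of the acetyl member is -77.5 kcal/mol and that of the 4-fluorophenyl member -92.0 kcal/mol; the two differ by 14.5 kcal/mol, with the 4-fluorophenyl member the lower. The reaction energies in a conductor-like polarizable continuum model of acetonitrile are -73.2 kcal/mol (the acetyl member) and -88.7 kcal/mol (the 4-fluorophenyl member); the 4-fluorophenyl member's reaction energy is the lower of the two, by 15.5 kcal/mol. The 4-fluorophenyl member's reaction energy less the acetyl member's equals the energy of an exchange on paper, in which the 4-fluorophenyl member's reaction runs forwards and the acetyl member's backwards. Between the gas phase and the conductor-like model of acetonitrile the shifts in reaction energy are +4.3 kcal/mol for the acetyl member, +3.3 kcal/mol for the 4-fluorophenyl member; with its sign, the difference is -14.5 kcal/mol before and -15.5 kcal/mol after the change, 1.0 kcal/mol apart. From 374 reactions of this class 545 pairs were formed and counted: the median sizes are 4.2 kcal/mol for the shift of a reaction energy and 0.8 kcal/mol for the change of a difference; in eight pairs out of ten the change stays at 1.5 kcal/mol or less; of 468 pairs with a lower member in the gas phase, that member is still the lower in the conductor-like model of acetonitrile in 444, the other one in none, and the call is too close in 24; this pair is part of that count. For one more pair from the class, the difference in the gas phase is kept as the estimate in the conductor-like model of acetonitrile, with 1.5 kcal/mol either way covering eight cases out of ten; the ranking is kept in 444 of 468 ranked pairs; the 0.8 kcal/mol of a difference compares with 4.2 kcal/mol for a reaction energy on its own: at least double; whether the continuum model is right in itself, these counts do not say. This pair: a change of 1.0 kcal/mol in the difference, within the 1.5 kcal/mol that covers eight pairs in ten; and the 4-fluorophenyl member keeps the lower reaction energy from the gas phase to the conductor-like model of acetonitrile.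

How often such an estimate holds was counted on some computed cases of the class; for further cases it may hold less often.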